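The forecaster thought first that the reactant `C=[C-:2][NH+:9]=[C:5](C)C` is a high-energy species. From that it reasoned that the neutral product `[H]/N=[C:4](\N)[C:5](C)(C)[NH:9][CH:2]=C` should lie well below the two reactants. What has to be known before any number can be asked for? Only what the drawings show. In the one reactant C2 carries a formal negative charge and N9 a formal positive one, and C5 bears two methyl groups. In the other reactant, `[H]/N=[CH:4]\N`, C4 is bonded to H4, to an amino nitrogen and to an imino nitrogen. In the product the former H4 sits on C2 and C4 is bonded to C5. So C2-H4 forms, C5-C4 forms and C4-H4 breaks. The reacting atoms C2, N9, C5, C4 and H4 make up a ring of five at the transition state.

How high should the barrier be? The forecaster reasoned that the bond from C4 to H4 would be strong and hard to cleave. It thought that the two methyl groups on C5 would stand in the way of C4. It argued that a ring of five atoms should force a bent transfer of H4. Against this the forecaster reasoned that the two nitrogens on C4 would stabilise what develops there as H4 departs. The forecaster judged that cleaving such a bond should cost more than an addition to a pi bond. Weighing these, it expected a barrier of middling height.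

Where should H4 stand? The forecaster expected H4 to be closer to C4 than to C2 at the saddle point. It expected the breaking bond to be stretched only somewhat from its normal length. Because the step should release much energy and because of these two lengths, the forecaster expected an early transition state.

The saddle point and the energies are the RGD1 data set's: electronic energies at B3LYP-D3/TZVP in the gas phase, each side as the set optimised it, each molecule on its own. The set assigned the saddle point to this reaction with a trained classifier and reports no path followed from it at a DFT level. Bond orders (Wiberg, IAO basis) and IAO charges are ours, at B3LYP-D3(BJ)/def2-SVP on the set's geometries.

The first thing to ask of the saddle point is where H4 stands with respect to C2. The optimised structure has C2-H4 measuring 1.48 Å at the transition state. On this distance, the forecast of 1.50 Å for C2-H4 is 0.02 Å longer than the calculated value and counts as a hit. The same question is then put for the carbon that gives H4 up, and the geometry shows C4-H4 measuring 1.31 Å. The forecast of 1.27 Å for C4-H4 is 0.04 Å shorter than the calculated value and counts as a hit. The third distance of the ring belongs to the two carbons, with C5-C4 measuring 2.32 Å.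

Lengths alone do not say how much of a bond is there. What do the bond orders add? They come out as a bond order of 0.40 for C2-H4, a bond order of 0.53 for C4-H4 and a bond order of 0.28 for C5-C4. For the two bonds to H4, C2-H4 and C4-H4 are about equally far along at the transition state. In shares of the whole change, C2-H4 has made 43% of its change in bond order at the transition state, and C4-H4 has made 42% of its change in bond order. For the carbon-carbon bond, C5-C4 has made 30% of its change in bond order. Over the set, the three forming and breaking bonds have made 38% of their change in bond order on average. Turning to the look of the saddle point, the blind forecast that the transition state would be early holds: this is an early transition state.

What remains to be known is the energy on each side. The calculation finds a reaction energy that comes to -66.9 kcal/mol. For the way back there is a reverse barrier above the product that comes to 78.4 kcal/mol. In the forward direction the computed energies give a barrier above the separate reactants that comes to 11.5 kcal/mol. As for that height, the blind forecast of 20.0 kcal/mol for the barrier lies 8.5 kcal/mol over the calculated value.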